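`O=[C:3]1[CH2:8][C:9](Cl)=[C:4](C(F)(F)F)[CH2:7][O:1]1`

We look at the bonds C8-C3 and C7-O1 in the step on our board: `O=[C:3]1[CH2:8][C:9](Cl)=[C:4](C(F)(F)F)[CH2:7][O:1]1>>O=[C:3]=[O:1].FC(F)(F)[C:4]([C:9](Cl)=[CH2:8])=[CH2:7]`. Both of these break, and as drawn no new bond forms between atoms that were apart. We read round the six-membered ring of `O=[C:3]1[CH2:8][C:9](Cl)=[C:4](C(F)(F)F)[CH2:7][O:1]1`, and every bond in it is on our list. C8-C9 rises to a double bond, C4-C7 rises to a double bond and O1-C3 rises to a double bond, while C9-C4 drops to a single bond. C3 leaves with O1 and its carbonyl oxygen as `O=C=O`. C7, C4, C9 and C8 remain as the chain of `[CH2:8]=[C:9](Cl)[C:4](=[CH2:7])C(F)(F)F`, with chlorine on C9 and the trifluoromethyl group on C4. The step drawn here, read from left to right, is a retro-hetero-Diels-Alder loss of carbon dioxide from a 3,6-dihydro-2-pyranone to a diene.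

We optimise the saddle point and the minima on both sides at B3LYP-D3(BJ)/def2-SVP in the gas phase, and every other level on our list is a single point on those geometries. How high does the saddle point stand at the geometry's own level? What does each of the other levels give for the same step? And how far does each one lie from the geometry's own level?

To fix our convention, energies are given in electronic energy at B3LYP-D3(BJ)/def2-SVP in the gas phase, unless something else is named, and a barrier is counted from the reactant at its lowest located minimum. We begin with the barrier. On the geometries optimised at B3LYP-D3(BJ)/def2-SVP, the saddle point's and those of the minima on both sides, the barrier in electronic energy above the reactant at its lowest located minimum in the gas phase comes to 39.8 kcal/mol at B3LYP-D3(BJ)/def2-SVP, 40.1 kcal/mol at B3LYP/6-31G(d), 39.1 kcal/mol at B3LYP-D3(BJ)/6-31G(d), 48.4 kcal/mol at M06-2X/6-31G(d), 46.4 kcal/mol at M06-2X/def2-TZVP and 43.2 kcal/mol at ωB97X-D/6-311+G(d,p).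

Now the two sides of the step as separate molecules, with the ring on one side and carbon dioxide and the diene on the other. Our reference line on the board is a reaction energy of 0.4 kcal/mol in electronic energy between the separate, relaxed molecules of the two sides at B3LYP-D3(BJ)/def2-SVP in the gas phase. Next we write a reaction energy of -2.5 kcal/mol in electronic energy between the separate, relaxed molecules of the two sides at B3LYP/6-31G(d)//B3LYP-D3(BJ)/def2-SVP in the gas phase. The line after that carries a reaction energy of 1.4 kcal/mol in electronic energy between the separate, relaxed molecules of the two sides at B3LYP-D3(BJ)/6-31G(d)//B3LYP-D3(BJ)/def2-SVP in the gas phase. Then comes a reaction energy of 4.7 kcal/mol in electronic energy between the separate, relaxed molecules of the two sides at M06-2X/6-31G(d)//B3LYP-D3(BJ)/def2-SVP in the gas phase. We add a reaction energy of -1.1 kcal/mol in electronic energy between the separate, relaxed molecules of the two sides at M06-2X/def2-TZVP//B3LYP-D3(BJ)/def2-SVP in the gas phase. The final line holds a reaction energy of -2.0 kcal/mol in electronic energy between the separate, relaxed molecules of the two sides at ωB97X-D/6-311+G(d,p)//B3LYP-D3(BJ)/def2-SVP in the gas phase.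

We return to the barriers and set each of the other levels against the geometry's own, in the sequence we used on the board. Taking the opening line, in electronic energy in the gas phase, the change from B3LYP-D3(BJ)/def2-SVP to B3LYP/6-31G(d)//B3LYP-D3(BJ)/def2-SVP moves the barrier, counted from the reactant at its lowest located minimum, by 0.4 kcal/mol, which counts as about the same. On the next line, in electronic energy in the gas phase, the change from B3LYP-D3(BJ)/def2-SVP to B3LYP-D3(BJ)/6-31G(d)//B3LYP-D3(BJ)/def2-SVP moves the barrier, counted from the reactant at its lowest located minimum, by 0.6 kcal/mol, which counts as about the same. For the third, in electronic energy in the gas phase, the change from B3LYP-D3(BJ)/def2-SVP to M06-2X/6-31G(d)//B3LYP-D3(BJ)/def2-SVP raises the barrier, counted from the reactant at its lowest located minimum, by 8.6 kcal/mol. For the fourth, in electronic energy in the gas phase, the change from B3LYP-D3(BJ)/def2-SVP to M06-2X/def2-TZVP//B3LYP-D3(BJ)/def2-SVP raises the barrier, counted from the reactant at its lowest located minimum, by 6.6 kcal/mol. The final line completes the board: in electronic energy in the gas phase, the change from B3LYP-D3(BJ)/def2-SVP to ωB97X-D/6-311+G(d,p)//B3LYP-D3(BJ)/def2-SVP raises the barrier, counted from the reactant at its lowest located minimum, by 3.5 kcal/mol.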